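`C[c:10]1[n:3][cH:1][cH:11][n:8][n:7]1.CN(C)[CH:9]=[CH2:5]`

C10-C5 and C11-C9: where are these two bonds to be made, and which bonds change order around them? Read the reaction as drawn: `C[c:10]1[n:3][cH:1][cH:11][n:8][n:7]1.CN(C)[CH:9]=[CH2:5]>>CN(C)[C@@H:9]1[C@H:11]2[CH:1]=[N:3][C@:10](C)([N:7]=[N:8]2)[CH2:5]1`. The step drawn here, read from left to right, is a Diels-Alder reaction of an azine with an alkene.

What are the two molecules? The azine is `C[c:10]1[n:3][cH:1][cH:11][n:8][n:7]1`, a six-membered ring of three nitrogens and three carbons. Walk round it by its labels. C10 carries a methyl group and stands between N7 and N3. N3 is joined to C1, C1 to C11, C11 to N8, and N8 to N7, which closes the ring. C1 and C11 each bear one hydrogen. The alkene is `[CH2:5]=[CH:9]N(C)C`. Its C9 bears a dimethylamino group and one hydrogen, and its C5 is a methylene end with two hydrogens.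

Which ring atoms take part in the new bonds? C10 and C11, which stand opposite each other in the ring. C10, the carbon with the methyl group, bonds to the methylene end C5. C11, the carbon with a hydrogen, bonds to C9, the carbon with the dimethylamino group. C5-C9 drops to a single bond.

And the ring bonds? C10-N7, N8-C11, C10-N3 and C1-C11 each drop to a single bond. N7-N8 rises to a double bond, and N3-C1 rises to a double bond. No bond breaks outright.

What is new in the product, `CN(C)[C@H:9]1[CH2:5][C@:10]2(C)[N:3]=[CH:1][C@H:11]1[N:8]=[N:7]2`? It is a bridged bicycle: C10 and C11 are its bridgeheads, joined by three two-atom bridges, and the former alkene carbons form one of them.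

Barriers from the separated molecules, in electronic energy, in the gas phase, on geometries optimised at B3LYP-D3(BJ)/def2-SVP. At M06-2X/def2-TZVP this step's barrier is 16.4 kcal/mol, at ωB97M-V/def2-TZVP 16.7 kcal/mol: a move by +0.3 kcal/mol. Eight of ten of the 221 steps of its class computed alike show a move between -0.1 kcal/mol and +0.6 kcal/mol, with a median of +0.3 kcal/mol: this step lies inside that span. Between M06-2X/def2-TZVP and ωB97M-V/def2-TZVP the class's median move is small, +0.3 kcal/mol: on a next step of this class computed alike it is the allowance that counts: 0.4 kcal/mol around the barrier at M06-2X/def2-TZVP with the median added, as in eight of ten or more of these steps. On this step itself 16.4 kcal/mol with the median added gives 16.7 kcal/mol, 0.0 kcal/mol from the 16.7 kcal/mol at ωB97M-V/def2-TZVP: within that allowance.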